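I start with what the forecaster had in front of it. It saw the drawn structures, the list of bonds that change, the method and the medium. It saw no energy, no length, no bond order. I put myself in the same seat and read the structures.

The reactant is `CON`, with labels `[NH2:6][O:1][CH3:8]`. O1 sits in the middle, bonded to N6 and to C8. N6 carries H6. C8 carries H8. The products are `[H]/[N:6]=[O+:1]\[CH2-:8]` and `[H][H]`. I go through the bonds one at a time. N6-H6 breaks. C8-H8 breaks. H6-H8 forms. The two hydrogens leave as one molecule. As drawn, the fragment that stays has a positive formal charge on O1 and a negative one on C8. The reacting atoms H6, N6, O1, C8 and H8 form a ring of five atoms at the transition state.

Now the forecaster's chain of thought. The forecaster reasoned that nothing on the amino group or on the methyl group would ease the cutting of two bonds to hydrogen at once. It reasoned that the only payback would be the new bond between the two hydrogens and some double-bond character between nitrogen and oxygen. The barrier should therefore be that of a thermal loss of dihydrogen from a saturated frame. The forecaster judged the charge-separated product to be costly, and it concluded that the transition state should look like the product. Both breaking bonds were expected to be stretched there. The forecaster thought that the bond from carbon to hydrogen would be the more stretched of the two, since it should leave its electrons on carbon. The bond from nitrogen to hydrogen was expected to be stretched somewhat less, because the forecaster pictured its breaking as helped by the growing double bond.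

That is the forecast. I commit to it and turn to the calculation.

Geometry comes before energy. I take the carbon end. The bond starts with C8-H8 at 1.11 Å at the reactant end of the path. The optimised saddle point has C8-H8 at 1.81 Å at the transition state. The forecast of 1.45 Å for C8-H8 was 0.36 Å too short.

Next the nitrogen end. Here the starting value is N6-H6 at 1.03 Å at the reactant end of the path. At the top of the path I find N6-H6 at 1.69 Å at the transition state. On this distance, the forecast of 1.35 Å for N6-H6 was 0.34 Å too short.

What about the two hydrogens? The same structure shows H6-H8 at 0.87 Å, and the path finishes with H6-H8 at 0.77 Å at the product end of the path.

How does the saddle point move? It has a single imaginary frequency of 767i cm-1. Within that mode, of the stretching of the three forming and breaking bonds in the imaginary mode, C8-H8 makes up 47%. Likewise, of the stretching of the three forming and breaking bonds in the imaginary mode, N6-H6 makes up 43%.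

Now I need an energy, and a convention for it: the level is ωB97M-V/def2-TZVP//B3LYP-D3(BJ)/def2-SVP in the gas phase and the energies are given in electronic energy, unless something else is named; a barrier is counted from the minimum at the reactant end of the path. I ask how high the climb is. The computed answer is a barrier in electronic energy above the minimum at the reactant end of the path at ωB97M-V/def2-TZVP//B3LYP-D3(BJ)/def2-SVP in the gas phase that comes to 82.3 kcal/mol. For the height, the blind forecast of 98.0 kcal/mol for the barrier in electronic energy above the minimum at the reactant end of the path at ωB97M-V/def2-TZVP//B3LYP-D3(BJ)/def2-SVP in the gas phase was 15.7 kcal/mol too high. The far end of the path lies at a reaction energy of 76.0 kcal/mol in electronic energy between the minima at the two ends of the path at ωB97M-V/def2-TZVP//B3LYP-D3(BJ)/def2-SVP in the gas phase.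

One question is left: where on the path does the saddle point sit? For that I need bond orders, and a definition: by bond order is meant the Wiberg bond order in the IAO basis, by charge the IAO charge, at B3LYP-D3(BJ)/def2-SVP. I check each bond in turn. C8-H8 has covered 74% of the way to its product bond order at the transition state. N6-H6 has covered 73% of the way to its product bond order. H6-H8 has covered 71% of the way to its product bond order. On average the three forming and breaking bonds stand at 72% of their change in bond order. As to the place of the saddle point, the blind forecast that the transition state would be late holds: the transition state is late.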